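Notes to self on `C=[N:3][CH:6](N)[CH:8](O)[O:2]C>>C=[N:3][CH:8](O)[CH:6](N)[O:2]C`. What the drawing shows: C6 and C8 are neighbouring carbons, joined to each other on both sides of the arrow. In the reactant `C=[N:3][CH:6](N)[CH:8](O)[O:2]C`, C6 carries an amino group and the imine nitrogen N3, which is itself double-bonded to a terminal methylene. C8 carries a hydroxyl group and the methoxy oxygen O2. In the product `C=[N:3][CH:8](O)[CH:6](N)[O:2]C` the amino group sits on C6 and the hydroxyl on C8 as before, but N3 is now on C8 and O2 is on C6. So the two substituents have swapped carbons.

Bookkeeping: C6-N3 breaks and C8-O2 breaks; C6-O2 forms and C8-N3 forms. The four reacting atoms C6, N3, C8 and O2 make a ring of four atoms at the transition state. Every reacting carbon has a heteroatom spectator next to it, nitrogen on C6 and oxygen on C8.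

Questions I want answered. How stretched are the two old bonds at the saddle point, and how close are the new contacts? Which of the two breaking bonds has changed further? Do the bonds being made keep up with the bonds being lost? Where does the charge sit on the four ring atoms?

Geometry. The calculation gives 2.36 Å for C6-N3 and 1.98 Å for C8-O2 and 2.24 Å for C6-O2 and 2.22 Å for C8-N3 at the transition state. All four are distances across the same four-membered ring.

For the electronic side a convention is needed: the charges are IAO charges and the bond orders are of Wiberg's kind, in the IAO basis, at B3LYP-D3(BJ)/def2-SVP on the data set's geometries. On the two breaking bonds, the bond order of C6-N3 at the transition state, 0.17, is smaller than that of C8-O2, 0.33. In terms of share of change, C6-N3 has made 83% of its change in bond order at the transition state, and C8-O2 has made 67% of its change in bond order. Comparing the pair directly, C6-N3 is further along than C8-O2 at the transition state.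

Now the forming bonds. The calculation finds that C6-O2 has made 15% of its change in bond order at the transition state, and C8-N3 has made 26% of its change in bond order. Breaking against forming at each carbon: at C6, C6-N3 is further along than C6-O2 at the transition state; at C8, at the transition state, C8-O2 is further along than C8-N3. Over the whole set, on average the four forming and breaking bonds stand at 48% of their change in bond order at the transition state, and the calculation's verdict is that the saddle point is central.

Charges, to answer the last question. On the migrating heteroatoms the calculation puts -0.60 e on O2 at the transition state and -0.44 e on N3. On the carbons it puts 0.14 e on C6 and 0.22 e on C8.

How high is the barrier, then, and how do the two sides compare? A convention for this too: energies are given in electronic energy at B3LYP-D3/TZVP in the gas phase, unless something else is named, and a barrier is counted from the reactant as the data set optimised it on its own. The RGD1 data set gives the energies, at B3LYP-D3/TZVP; ours, on the set's geometries, are the bond orders and charges, at B3LYP-D3(BJ)/def2-SVP; the set assigned the saddle point to this reaction with a trained classifier, and it reports no path followed from it at a DFT level. The data set lists this step in the opposite direction: the side told here as the reactant is the one that it lists as the product, and the barrier told here is counted from the data set's own energies of the saddle point and of that side. For the swap as drawn the calculation gives a barrier in electronic energy at B3LYP-D3/TZVP in the gas phase (above the reactant as the data set optimised it on its own) that comes to 79.9 kcal/mol. Between the two isomers it gives a reaction energy in electronic energy at B3LYP-D3/TZVP in the gas phase (between the molecules of the two sides, each as the data set optimised it on its own) that comes to -2.0 kcal/mol. For the way back it gives a reverse barrier of 81.8 kcal/mol in electronic energy at B3LYP-D3/TZVP in the gas phase (above the product as the data set optimised it on its own).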